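Notes to self on the ylide plus enol ether cycloaddition, `C/[N+:4]([CH2-:3])=[CH:9]/C#N.CO/[CH:7]=[CH:6]/C>>CO[C@@H:7]1[C@H:9](C#N)[N:4](C)[CH2:3][C@H:6]1C`.

Start with the groups. In `C/[N+:4]([CH2-:3])=[CH:9]/C#N` the positively charged N4 carries a methyl group and sits between two carbons: C3, a bare methylene end drawn with the negative charge, and C9, which bears one hydrogen and the cyano group. In `CO/[CH:7]=[CH:6]/C` the double bond C7-C6 has the methoxy group on C7 and a methyl group on C6. The product `CO[C@@H:7]1[C@H:9](C#N)[N:4](C)[CH2:3][C@H:6]1C` is a five-membered ring made of C7, C9, N4, C3 and C6. So the cyano-bearing carbon joins the methoxy-bearing carbon, and the methylene end joins the methyl-bearing carbon. C9-C7 forms and C3-C6 forms, both in the same step. C7-C6 drops to a single bond, and so does N4-C9. The formal charges on N4 and C3 are gone in the product. The transition state located for this pairing is the endo one. Endo and exo go by the alkene's methyl group here, and not by its ether group.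

What to keep straight: the saddle point and the minima on both sides were optimised at B3LYP-D3(BJ)/def2-SVP, and every other level here is a single point on those structures. How high is the barrier at each level? How much energy does ring closure release at each? And how large is each shift against the geometry's own level?

Convention before any energy: what follows is electronic energy at B3LYP-D3(BJ)/def2-SVP in the gas phase wherever nothing else is named, with each barrier counted from the separated molecules.

Barriers. For the climb to the endo saddle point, with the saddle point and the minima on both sides kept as optimised at B3LYP-D3(BJ)/def2-SVP, the barrier in electronic energy above the separated molecules in the gas phase comes to 2.0 kcal/mol at B3LYP-D3(BJ)/def2-SVP, 10.9 kcal/mol at B3LYP/6-31G(d), 1.5 kcal/mol at B3LYP-D3(BJ)/6-31G(d) and 7.4 kcal/mol at ωB97X-D/def2-TZVP.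

Reaction energies, same order of levels. The geometry's own level has a reaction energy of -53.8 kcal/mol in electronic energy between the separate, relaxed molecules of the two sides at B3LYP-D3(BJ)/def2-SVP in the gas phase. Next comes a reaction energy of -48.3 kcal/mol in electronic energy between the separate, relaxed molecules of the two sides at B3LYP/6-31G(d)//B3LYP-D3(BJ)/def2-SVP in the gas phase. The third entry is a reaction energy of -56.2 kcal/mol in electronic energy between the separate, relaxed molecules of the two sides at B3LYP-D3(BJ)/6-31G(d)//B3LYP-D3(BJ)/def2-SVP in the gas phase. The fourth entry is a reaction energy of -57.8 kcal/mol in electronic energy between the separate, relaxed molecules of the two sides at ωB97X-D/def2-TZVP//B3LYP-D3(BJ)/def2-SVP in the gas phase.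

Now the shifts in the barrier, level by level. Set against B3LYP-D3(BJ)/def2-SVP, B3LYP/6-31G(d)//B3LYP-D3(BJ)/def2-SVP raises the barrier, counted from the separated molecules, by 8.9 kcal/mol, both in electronic energy in the gas phase. Set against B3LYP-D3(BJ)/def2-SVP, B3LYP-D3(BJ)/6-31G(d)//B3LYP-D3(BJ)/def2-SVP moves the barrier, counted from the separated molecules, by 0.5 kcal/mol, which counts as about the same, both in electronic energy in the gas phase. Set against B3LYP-D3(BJ)/def2-SVP, ωB97X-D/def2-TZVP//B3LYP-D3(BJ)/def2-SVP raises the barrier, counted from the separated molecules, by 5.4 kcal/mol, both in electronic energy in the gas phase.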